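`COC(=O)O[C:4]1=[CH:2][CH2:3][CH:5]=[C:9](C)[CH2:6]1`

Bonds to track: H3-H6 to make, H3-C3 and C6-H6 to break, all read off `COC(=O)O[C:4]1=[CH:2][CH2:3][CH:5]=[C:9](C)[CH2:6]1>>COC(=O)O[c:4]1[cH:2][cH:3][cH:5][c:9](C)[cH:6]1.[H][H]`.

As drawn, from left to right, this step is a loss of dihydrogen from a cyclohexa-1,4-diene to an arene.

Left side: one molecule, a six-membered carbon ring with two drawn double bonds, C2-C4 and C5-C9. C3 stands between C2 and C5 and carries two hydrogens, one of them H3. C6 stands between C4 and C9 and carries two hydrogens as well, one of them H6. Going either way round the ring, two atoms separate C3 from C6. Next to the reacting carbons: C2 and C5 each carry one hydrogen, C4 bears an oxygen that links the ring to a methyl carbonate group, and C9 bears a methyl group. Right side: two molecules. One is the arene, an aryl methyl carbonate with the same six ring atoms drawn as a benzene ring, where C3 and C6 have one hydrogen each. On that ring, C6 lies between the oxygen-bearing C4 and the methyl-bearing C9. The other molecule is dihydrogen, H3 bonded to H6.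

By reaction energy is meant the difference between the separate, relaxed molecules of the two sides; both levels are run on one set of geometries, from B3LYP-D3(BJ)/def2-SVP; the comparison is of electronic energies in the gas phase.

From B3LYP/def2-SVP to B3LYP-D3(BJ)/def2-SVP this step's reaction energy goes from 0.2 kcal/mol to 1.5 kcal/mol: the reaction energy shifts by +1.3 kcal/mol.

Within the class, over 117 counted steps, the median shift is +1.3 kcal/mol, with eight of ten between +1.2 kcal/mol and +1.9 kcal/mol; this step, one of those counted, lies inside that span.

Given a further step of the class, the estimate of the reaction energy at B3LYP-D3(BJ)/def2-SVP is the value at B3LYP/def2-SVP plus 1.3 kcal/mol, give or take 0.6 kcal/mol (how far the span above reaches from its median); the margin tells how well the one level can stand in for the other in this class, not how accurate either is.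

Worked on this step, 0.2 kcal/mol plus 1.3 kcal/mol makes 1.5 kcal/mol: the value at B3LYP-D3(BJ)/def2-SVP, to the tenth.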